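Let me start from the drawn step: `C[C:8](C(F)(F)F)=[CH2:5].CC(C)[C:10](=[O:4])[O:7][OH:6]>>C[C@:8]1(C(F)(F)F)[CH2:5][O:6]1.CC(C)[C:10]([OH:4])=[O:7]`. Three bonds form: C5-O6, C8-O6 and H6-O4. Two bonds break: O6-H6 and O6-O7. C5-C8 drops to a single bond. C10-O4 drops to a single bond. O7-C10 rises to a double bond. I see O6 carried over to the two alkene carbons, C5 and C8, and H6 moved onto O4.

As drawn, from left to right, this step is an epoxidation of an alkene by a peracid (the Prilezhaev reaction).

Now my questions. How high is this step? Which number do I mean when I say the barrier? How far does that number move when I change the kind of energy? And how far does it move when I change the standard state? I need a convention before I answer anything. The level is ωB97M-V/def2-TZVP//B3LYP-D3(BJ)/def2-SVP in the gas phase and the energies are given in electronic energy, unless something else is named; a barrier is counted from the separated molecules.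

I begin with the bare electronic energy. The calculation gives a 27.2 kcal/mol barrier in electronic energy above the separated molecules at ωB97M-V/def2-TZVP//B3LYP-D3(BJ)/def2-SVP in the gas phase. I commit to that as my reference.

Zero-point energy is my next correction. With it, the step carries a 26.7 kcal/mol barrier in electronic energy with zero-point energy above the separated molecules at ωB97M-V/def2-TZVP//B3LYP-D3(BJ)/def2-SVP in the gas phase. The barrier, counted from the separated molecules, moves by 0.5 kcal/mol, which counts as about the same, when electronic energy with zero-point energy takes the place of electronic energy at B3LYP-D3(BJ)/def2-SVP in the gas phase.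

Next the step carries a 26.7 kcal/mol barrier in enthalpy above the separated molecules at ωB97M-V/def2-TZVP//B3LYP-D3(BJ)/def2-SVP in the gas phase. The barrier, counted from the separated molecules, moves by 0.5 kcal/mol, which counts as about the same, when enthalpy takes the place of electronic energy at B3LYP-D3(BJ)/def2-SVP in the gas phase.

Now I turn to free energy. The free energy of activation is the free energy of the saddle point minus that of the separated molecules, each taken in its standard state at the chosen temperature. In the harmonic form, the saddle point stands at a 38.2 kcal/mol barrier in free energy (harmonic, 1 atm) above the separated molecules at ωB97M-V/def2-TZVP//B3LYP-D3(BJ)/def2-SVP in the gas phase. The barrier, counted from the separated molecules, rises by 11.0 kcal/mol when free energy (harmonic, 1 atm) takes the place of electronic energy at B3LYP-D3(BJ)/def2-SVP in the gas phase.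

Next I change the treatment of the low modes. The computed step then shows a 39.7 kcal/mol barrier in free energy (low modes after Grimme, 1 atm) above the separated molecules at ωB97M-V/def2-TZVP//B3LYP-D3(BJ)/def2-SVP in the gas phase. The barrier, counted from the separated molecules, rises by 12.5 kcal/mol when free energy (low modes after Grimme, 1 atm) takes the place of electronic energy at B3LYP-D3(BJ)/def2-SVP in the gas phase.

One choice remains: the standard state. I switch to the molar one. The harmonic treatment brings a 36.3 kcal/mol barrier in free energy (harmonic, 1 M) above the separated molecules at ωB97M-V/def2-TZVP//B3LYP-D3(BJ)/def2-SVP in the gas phase. The barrier, counted from the separated molecules, rises by 9.1 kcal/mol when free energy (harmonic, 1 M) takes the place of electronic energy at B3LYP-D3(BJ)/def2-SVP in the gas phase. The treatment after Grimme brings a 37.8 kcal/mol barrier in free energy (low modes after Grimme, 1 M) above the separated molecules at ωB97M-V/def2-TZVP//B3LYP-D3(BJ)/def2-SVP in the gas phase. The barrier, counted from the separated molecules, rises by 10.6 kcal/mol when free energy (low modes after Grimme, 1 M) takes the place of electronic energy at B3LYP-D3(BJ)/def2-SVP in the gas phase.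

Now I ask where the step leads. How do the two ends of the path differ? The path has a reaction energy in electronic energy between the minima at the two ends of the path at B3LYP-D3(BJ)/def2-SVP in the gas phase that comes to -50.8 kcal/mol. Its ends give a reaction energy in electronic energy between the minima at the two ends of the path at ωB97M-V/def2-TZVP//B3LYP-D3(BJ)/def2-SVP in the gas phase that comes to -51.4 kcal/mol.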